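I start with the drawing, and I read it atom by atom. Here is the 2-fluorophenyl member: `Fc1ccccc1[C:7]1=[C:9](F)[C:10](=[O:6])[C:1](=[O:2])[O:3]1>>[O+:2]#[C-:1].Fc1ccccc1[C:7](=[O:3])[C:9](F)=[C:10]=[O:6]`. The ring has five atoms: C7, C9, C10, C1 and O3. C1 carries the carbonyl oxygen O2. C10 carries the carbonyl oxygen O6. C9 carries a fluorine. C7 carries the aryl group. The partner is `[O:2]=[C:1]1[O:3][C:7](c2ccc(F)cc2)=[C:9](F)[C:10]1=[O:6]`, the 4-fluorophenyl member. I see one change only: the fluorine on the aryl group sits beside the ring carbon bound to C7 in one member and opposite it in the other.

Now the bonds. O3-C1 breaks. C1-C10 breaks. C1 departs with O2 as `[C-]#[O+]`, and the ring opens to `[O:6]=[C:10]=[C:9](F)[C:7](=[O:3])c1ccccc1F`. O3-C7 rises to a double bond. C10-C9 rises to a double bond. C1-O2 rises to a triple bond. C9-C7 drops to a single bond. I place the varied group now: it stands on C7, and C7 is bonded to O3, an atom that loses a bond.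

Before any number, I set down what a forecaster expected from the structures alone. The forecaster expected the electronic difference between the two fluorine positions to be small. The forecaster reasoned that the fluorine of the 2-fluorophenyl member would lie beside O3 or beside the fluorine on C9. It reasoned that either placement would be repulsive or would push the aryl ring out of plane. It reasoned that the transition state would partly relieve that contact. The forecaster concluded that the 2-fluorophenyl member would react slightly more easily than the 4-fluorophenyl member.

For the energies, unless the sentence names something else, read every energy as electronic energy at ωB97M-V/def2-TZVP on geometries from B3LYP-D3(BJ)/def2-SVP in the gas phase and every barrier as measured from the reactant at its lowest located minimum. On the direction of the effect, the blind forecast that the 2-fluorophenyl member would have the lower barrier holds: the barrier in electronic energy above the reactant at its lowest located minimum at ωB97M-V/def2-TZVP//B3LYP-D3(BJ)/def2-SVP in the gas phase for the 2-fluorophenyl member, 31.8 kcal/mol, is lower than that for the 4-fluorophenyl member, 33.2 kcal/mol. From the calculation, the barrier in electronic energy above the reactant at its lowest located minimum at ωB97M-V/def2-TZVP//B3LYP-D3(BJ)/def2-SVP in the gas phase of the 2-fluorophenyl member lies 1.4 kcal/mol below that of the 4-fluorophenyl member. The gap itself: the blind forecast of 1.2 kcal/mol for the gap by which the 2-fluorophenyl member would lie below the other, both barriers taken in electronic energy above the reactant at its lowest located minimum at ωB97M-V/def2-TZVP//B3LYP-D3(BJ)/def2-SVP in the gas phase, came out 0.2 kcal/mol too small, which counts as a hit.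

I move on to the transition states and take the bonds one at a time. Bond orders are Wiberg bond orders in the IAO basis, at B3LYP-D3(BJ)/def2-SVP. O3 stands beside C7. The bond to ask about is O3-C1, and then C1-C10. The two members are about the same in the mean share of their change in bond order that the two breaking bonds have made, the share of its change in bond order that O3-C1 has made, the share of its change in bond order that C1-C10 has made and the synchronicity, all at the transition state. I look inside one member now: O3-C1 is further along than C1-C10 at the transition state of the 2-fluorophenyl member. And where on the path do these saddle points stand? The transition state is late in both members.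

Where does the step end? The reaction energy in electronic energy between the separate, relaxed molecules of the two sides at ωB97M-V/def2-TZVP//B3LYP-D3(BJ)/def2-SVP in the gas phase for the 2-fluorophenyl member, 22.1 kcal/mol, is lower than that for the 4-fluorophenyl member, 23.2 kcal/mol.

I close with the second pair of barriers, taken on the energies of the geometry calculation: the barrier in electronic energy above the reactant at its lowest located minimum at B3LYP-D3(BJ)/def2-SVP in the gas phase for the 4-fluorophenyl member, 35.9 kcal/mol, is higher than that for the 2-fluorophenyl member, 34.2 kcal/mol.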